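The azide `CS(=O)(=O)[N:8]=[N+:6]=[N-:9]` and the alkene `C/[CH:2]=[CH:4]\OC(F)(F)F` are the starting structures of both paths, and the fork lies in which nitrogen end of the azide joins which carbon of the alkene. Read along the azide, N8 carries the methylsulfonyl group, N6 stands in the middle of the chain and N9 is the terminal nitrogen, bearing no substituent. Read along the alkene, C2 carries the methyl group and C4 carries the trifluoromethoxy group. Each end nitrogen can take either alkene carbon, and there are exactly two ways of pairing them. One pairing joins N8 to C4 and N9 to C2, the path named trifluoromethoxy-bearing carbon at substituted nitrogen: `CS(=O)(=O)[N:8]=[N+:6]=[N-:9].C/[CH:2]=[CH:4]\OC(F)(F)F>>CS(=O)(=O)[N:8]1[N:6]=[N:9][C@@H:2](C)[C@H:4]1OC(F)(F)F`. Its product is `C[C@@H:2]1[N:9]=[N:6][N:8](S(C)(=O)=O)[C@@H:4]1OC(F)(F)F`, with the trifluoromethoxy-bearing carbon bonded to the nitrogen that holds the methylsulfonyl group. The other pairing joins N8 to C2 and N9 to C4, the path named trifluoromethoxy-bearing carbon at terminal nitrogen: `CS(=O)(=O)[N:8]=[N+:6]=[N-:9].C/[CH:2]=[CH:4]\OC(F)(F)F>>CS(=O)(=O)[N:8]1[N:6]=[N:9][C@@H:4](OC(F)(F)F)[C@H:2]1C`. Its product is `C[C@@H]1[C@H](OC(F)(F)F)N=NN1S(C)(=O)=O`, with the methyl-bearing carbon bonded to the nitrogen that holds the methylsulfonyl group.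

Both products are five-membered rings built from the same atoms, N8, N6, N9, C2 and C4, and they differ in the pairing. On either path two bonds form, N8-N6 drops to a single bond and C2-C4 drops to a single bond. In both drawn products N6 and N9 are joined by a double bond. How long are the two new bonds at each transition state, and how far has each come? How high does each transition state lie, and do the two heights differ? Which of the two products lies lower relative to the starting structures?

Take the pairing of N8 with C4 and N9 with C2. Its saddle point shows lengths of 2.22 Å for N8-C4 and 2.01 Å for N9-C2 at the transition state of the trifluoromethoxy-bearing carbon at substituted nitrogen path. By bond order is meant the Wiberg bond order in the IAO basis, at B3LYP-D3(BJ)/def2-SVP. How far have these two bonds come toward the ring? N8-C4 has covered 29% of the way to its product bond order at the transition state of the trifluoromethoxy-bearing carbon at substituted nitrogen path, and N9-C2 has covered 44% of the way to its product bond order.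

Now the pairing of N8 with C2 and N9 with C4, where each end nitrogen has exchanged its carbon partner. The optimised structure has lengths of 2.17 Å for N8-C2 and 2.13 Å for N9-C4 at the transition state of the trifluoromethoxy-bearing carbon at terminal nitrogen path. Here N8-C2 has covered 31% of the way to its product bond order, and N9-C4 has covered 37% of the way to its product bond order.

With both saddle points in hand, the question of height can be put. Unless something else is named, barriers are counted from the separated molecules and given in electronic energy, in the gas phase, at ωB97M-V/def2-TZVP//B3LYP-D3(BJ)/def2-SVP. The two paths share their starting structures, and their heights can be set beside each other. The barrier in electronic energy above the separated molecules at ωB97M-V/def2-TZVP//B3LYP-D3(BJ)/def2-SVP in the gas phase on the trifluoromethoxy-bearing carbon at terminal nitrogen path, 22.6 kcal/mol, and that on the trifluoromethoxy-bearing carbon at substituted nitrogen path, 23.2 kcal/mol, are about the same. As a gap, the barrier in electronic energy above the separated molecules at ωB97M-V/def2-TZVP//B3LYP-D3(BJ)/def2-SVP in the gas phase of the trifluoromethoxy-bearing carbon at substituted nitrogen path and that of the trifluoromethoxy-bearing carbon at terminal nitrogen path lie 0.6 kcal/mol apart, which counts as about the same. The trifluoromethoxy-bearing carbon at terminal nitrogen path and the trifluoromethoxy-bearing carbon at substituted nitrogen path lie too close to name a winner.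

What then sets the two transition states apart? Start with the two new bonds of each structure. Within the pairing of N8 with C4, N8-C4 at the transition state of the trifluoromethoxy-bearing carbon at substituted nitrogen path, 2.22 Å, is longer than N9-C2, 2.01 Å, and at the transition state of the trifluoromethoxy-bearing carbon at substituted nitrogen path, N9-C2 is further along than N8-C4. Within the pairing of N8 with C2, N9-C4 at the transition state of the trifluoromethoxy-bearing carbon at terminal nitrogen path, 2.13 Å, is shorter than N8-C2, 2.17 Å. How far from the starting structures does each saddle point stand? The transition state is early in both paths.

The two paths end in different ring products. The reaction energy in electronic energy between the separate, relaxed molecules of the two sides at ωB97M-V/def2-TZVP//B3LYP-D3(BJ)/def2-SVP in the gas phase on the trifluoromethoxy-bearing carbon at terminal nitrogen path, -28.7 kcal/mol, is higher than that on the trifluoromethoxy-bearing carbon at substituted nitrogen path, -32.2 kcal/mol. One further pair of numbers remains, from the geometry calculations themselves. The barrier in electronic energy above the separated molecules at B3LYP-D3(BJ)/def2-SVP in the gas phase on the trifluoromethoxy-bearing carbon at terminal nitrogen path, 15.4 kcal/mol, and that on the trifluoromethoxy-bearing carbon at substituted nitrogen path, 15.0 kcal/mol, are about the same.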